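Look at what sits on the reacting atoms in `COC(=O)[C:5](C)=[N+:9]=[N-:4].FC[C:3]#[CH:1]>>COC(=O)[C@:5]1(C)[N:9]=[N:4][C:3](CF)=[CH:1]1`. C5, the diazo carbon, carries a methyl group and an ester group. C1 is the terminal alkyne carbon and carries only its hydrogen, while its neighbour C3 carries the fluoromethyl group. What must happen? The bonds C5-C1 and N4-C3 form, C5-N9 drops to a single bond, C1-C3 drops to a double bond, and the product has a ring of five atoms with C5 as a quaternary centre.

The step drawn here, read from left to right, is a 1,3-dipolar cycloaddition of a diazo compound to an alkyne.

What barrier would you guess from these groups alone? The forecaster reasoned that the ester group would lower the filled orbital of the dipole. That should make the dipole a weaker nucleophile than a simple diazo compound. The fluoromethyl group on C3 should lower the empty orbital of the alkyne slightly, which would help the attack of the diazo carbon. Its effect should be small, since it stands one atom away from the triple bond. The forecaster concluded that the barrier would lie above that of plain diazomethane.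

And the energy of the whole step? The forecaster argued that two new bonds would replace one alkyne pi bond and the cumulated bonding of the diazo unit. It expected a strongly negative reaction energy. The lost conjugation of the ester should cost a little of that release.

So how high is the barrier? Unless something else is named, an energy here is an electronic energy at ωB97M-V/def2-TZVP on geometries from B3LYP-D3(BJ)/def2-SVP in the gas phase and a barrier is counted from the separated molecules. The calculation gives a barrier of 14.3 kcal/mol at ωB97M-V/def2-TZVP//B3LYP-D3(BJ)/def2-SVP in the gas phase, in electronic energy, above the separated molecules. The blind forecast of 19.0 kcal/mol for the barrier in electronic energy above the separated molecules at ωB97M-V/def2-TZVP//B3LYP-D3(BJ)/def2-SVP in the gas phase was 4.7 kcal/mol too high.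

But where do you start counting? The two partners also form a complex at the reactant end of the path, and that minimum is a second zero. Take it as your zero and you get a barrier of 18.8 kcal/mol at ωB97M-V/def2-TZVP//B3LYP-D3(BJ)/def2-SVP in the gas phase, in electronic energy, above the complex of the two partners. How far apart do the two zeros lie? Here, counted from the complex of the two partners the barrier in electronic energy at B3LYP-D3(BJ)/def2-SVP in the gas phase is 6.6 kcal/mol higher than counted from the separated molecules. One caution: in a basis of this size each partner borrows the other's basis functions once the two are close, which lowers the complex and the transition state by a few kcal/mol against the separated molecules (basis-set superposition).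

Now keep the structures and change the level. Your reference is a barrier of 10.9 kcal/mol at B3LYP-D3(BJ)/def2-SVP in the gas phase, in electronic energy, above the separated molecules. Set against B3LYP-D3(BJ)/def2-SVP, B3LYP/6-31G(d)//B3LYP-D3(BJ)/def2-SVP raises the barrier, counted from the separated molecules, by 5.3 kcal/mol; both barriers are in electronic energy in the gas phase. Set against B3LYP-D3(BJ)/def2-SVP, B3LYP-D3(BJ)/6-31G(d)//B3LYP-D3(BJ)/def2-SVP lowers the barrier, counted from the separated molecules, by 1.4 kcal/mol; both barriers are in electronic energy in the gas phase. Set against B3LYP-D3(BJ)/def2-SVP, M06-2X/def2-TZVP//B3LYP-D3(BJ)/def2-SVP raises the barrier, counted from the separated molecules, by 5.4 kcal/mol; both barriers are in electronic energy in the gas phase.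

Where does the step lead? The path shows a -46.7 kcal/mol reaction energy at ωB97M-V/def2-TZVP//B3LYP-D3(BJ)/def2-SVP in the gas phase, in electronic energy, between the minima at the two ends of the path. It also shows a -41.7 kcal/mol reaction energy at B3LYP-D3(BJ)/def2-SVP in the gas phase, in electronic energy, between the minima at the two ends of the path. The two sides have a -51.2 kcal/mol reaction energy at ωB97M-V/def2-TZVP//B3LYP-D3(BJ)/def2-SVP in the gas phase, in electronic energy, between the separate, relaxed molecules of the two sides. The blind forecast of -40.0 kcal/mol for the reaction energy in electronic energy between the separate, relaxed molecules of the two sides at ωB97M-V/def2-TZVP//B3LYP-D3(BJ)/def2-SVP in the gas phase was 11.2 kcal/mol too high.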